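`O=[C:5]=[C:9](Cl)Cl.C[C:3]#[CH:4]`

The bonds that have to change are C9-C3, C5-C4, C9-C5 and C4-C3, all of them between the labelled carbons of this drawing: `O=[C:5]=[C:9](Cl)Cl.C[C:3]#[CH:4]>>C[C:3]1=[CH:4][C:5](=O)[C:9]1(Cl)Cl`. The step drawn here, read from left to right, is a [2+2] cycloaddition of a ketene with an alkyne to a cyclobutenone. Two small molecules stand on the left. The ketene, `O=[C:5]=[C:9](Cl)Cl`, is dichloroketene: C5 carries the oxygen through a double bond and is joined to C9 through another double bond. C9 carries two chlorine atoms and no hydrogen. The alkyne, `[CH:4]#[C:3]C`, is propyne. Its triple bond runs between C3 and C4; C3 carries the methyl group, and C4 carries the one hydrogen atom at the end of the chain. Four carbons take part, and every one of them starts out in a multiple bond. Two bonds form. C9-C3 forms between the carbon with the two chlorines and the carbon with the methyl group. C5-C4 forms between the carbon with the oxygen and the carbon with the hydrogen. C9-C5 drops to a single bond. C4-C3 is a triple bond on the left and a double bond on the right. The carbon-oxygen double bond on C5 stays as drawn, and so do both carbon-chlorine bonds on C9. No atom leaves and no hydrogen moves: every atom of the two partners ends up in the one product. The product, `C[C:3]1=[CH:4][C:5](=O)[C:9]1(Cl)Cl`, is new in its four-membered carbon ring, which runs C3, C4, C5, C9: C3 now bears the methyl group and C9, C4 bears its hydrogen and C5, and C5 is a ring ketone carbon. Counted from the separated molecules: electronic energies, gas phase, geometries from B3LYP-D3(BJ)/def2-SVP throughout. This step's barrier is 9.2 kcal/mol at B3LYP-D3(BJ)/def2-SVP and 11.5 kcal/mol at B3LYP-D3(BJ)/def2-TZVP: it moves by +2.3 kcal/mol. For that change the class's median is +2.9 kcal/mol over 33 steps computed alike; eight of ten lie between +2.2 kcal/mol and +3.8 kcal/mol; this step lies inside that span. For a next step of this class computed alike: add the class's median to the barrier at B3LYP-D3(BJ)/def2-SVP and allow for 0.9 kcal/mol: in eight of ten or more of these steps the sum lay that near the barrier at B3LYP-D3(BJ)/def2-TZVP. This step's own sum, 12.1 kcal/mol, misses its barrier at B3LYP-D3(BJ)/def2-TZVP by 0.6 kcal/mol: within the allowance; taken as it is, the barrier at B3LYP-D3(BJ)/def2-SVP misses that at B3LYP-D3(BJ)/def2-TZVP by 2.3 kcal/mol; this step is one of the 33 steps counted.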